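Notes to self on one step: `C/[N:7]=[C:3](\c1ccc(-c2cccc(F)c2)cc1)[N:5]=[N+:8]=[N-:6]>>C[n:7]1[c:3](-c2ccc(-c3cccc(F)c3)cc2)[n:5][n:8][n:6]1`.

On seeing the structures the forecaster thought that the lone pair on N7 should attack the terminal azide nitrogen N6. As drawn, from left to right, this step is an azide-tetrazole ring closure.

Read the drawing before anything else. On the left, C3 carries the aryl group, the imine nitrogen N7 with its methyl group, and the azide chain N5, N8, N6. The right side is a five-membered ring with four nitrogens and one carbon. N7-N6 is the one new bond, and it closes the ring. No atom leaves the molecule, so both sides have the same formula. The fluorine on the outer aryl ring and the methyl group on N7 appear unchanged on both sides.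

The forecaster reasoned that the six pi electrons of the azide and the carbon-nitrogen double bond would reorganize into the new ring. The forecaster reasoned that a methyl group on the aryl side would place the N7 lone pair on the same side as N5. It expected the lone pair to reach N6 once the azide rotated into a planar s-cis arrangement about C3-N5. It judged that conformational cost to be small. The forecaster argued that a neutral ring replacing a charge-separated azide should make the step downhill. It reasoned that this should push the transition state toward the reactant side. Against that, it reasoned that a bond between two nitrogen atoms at a long distance should work the other way, and that some pyramidalization of the pi system should do the same. The forecaster concluded that the transition state would be central. It guessed a definite N7-N6 distance at that point and a definite barrier for the step.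

Now the calculation. The path runs in one stage. The saddle point has a single imaginary frequency of 283i cm-1. For the new ring bond the path gives N7-N6 at 1.35 Å at the product end of the path and N7-N6 at 2.20 Å at the transition state. The forecast of 2.05 Å for N7-N6 was 0.15 Å too short, which counts as a hit.

Next, how far each changing bond has come. Bond orders are Wiberg bond orders in the IAO basis and charges are IAO charges, at B3LYP-D3(BJ)/def2-SVP. The bonds that change order carry a C3-N5 bond order of 1.08 at the transition state, an N7-C3 bond order of 1.73 and an N8-N6 bond order of 2.21. The new ring bond carries an N7-N6 bond order of 0.32, and N7-N6 has covered 23% of the way to its product bond order. The blind forecast that the transition state would be central does not hold: the transition state is early.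

For one end of the new bond the path has N7 with a charge of -0.32 e at the reactant end of the path and N7 with a charge of -0.25 e at the transition state. For the other end it has N6 with a charge of -0.13 e at the reactant end of the path and N6 with a charge of -0.08 e at the transition state.

Now the energies. The level is ωB97M-V/def2-TZVP//B3LYP-D3(BJ)/def2-SVP in the gas phase and the energies are given in electronic energy, unless something else is named; a barrier is counted from the reactant at its lowest located minimum. Over the whole step the calculation puts a -23.4 kcal/mol reaction energy in electronic energy between the separate, relaxed molecules of the two sides at ωB97M-V/def2-TZVP//B3LYP-D3(BJ)/def2-SVP in the gas phase. The climb comes out as a barrier of 13.9 kcal/mol in electronic energy above the reactant at its lowest located minimum at ωB97M-V/def2-TZVP//B3LYP-D3(BJ)/def2-SVP in the gas phase. The blind forecast of 16.0 kcal/mol for the barrier in electronic energy above the reactant at its lowest located minimum at ωB97M-V/def2-TZVP//B3LYP-D3(BJ)/def2-SVP in the gas phase was 2.1 kcal/mol too high.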